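`C[N-:8][N+:2]#[C:7]C(F)(F)F.Fc1ccccc1C[C:5]#[CH:6]`

Let us start from what is drawn on the board. One partner is a chain of three heavy atoms, N8, N2 and C7: N8 carries a methyl group and a formal negative charge, N2 a formal positive charge, and C7 a trifluoromethyl group. The other partner is a terminal alkyne: C6 bears a hydrogen, and C5 bears a methylene linked to a fluorophenyl ring. We write the step out as `C[N-:8][N+:2]#[C:7]C(F)(F)F.Fc1ccccc1C[C:5]#[CH:6]>>C[n:8]1[n:2][c:7](C(F)(F)F)[cH:6][c:5]1Cc1ccccc1F`. The step drawn here, read from left to right, is a 1,3-dipolar cycloaddition of a nitrile imine to an alkyne. Two bonds form, C7-C6 and N8-C5, and we read a ring of five atoms in the product.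

The forecaster reasoned that the rigid alkyne would be a poorer partner than an alkene and pay a cost in distortion. It thought that the dipole would be reactive. It reasoned that polarization from the trifluoromethyl group should help at the transition state. For the reaction energy, it reasoned that two new sigma bonds, the new ring and the loss of a high-energy dipole should all count.

We fix one convention on the board: here the level is ωB97M-V/def2-TZVP//B3LYP-D3(BJ)/def2-SVP in the gas phase, energies are told in electronic energy and a barrier is measured from the complex of the two partners, save where something else is named. The calculation finds a barrier that comes to 11.9 kcal/mol above the complex of the two partners, in electronic energy at ωB97M-V/def2-TZVP//B3LYP-D3(BJ)/def2-SVP in the gas phase. On the height of this climb, the blind forecast of 17.0 kcal/mol for the barrier in electronic energy above the complex of the two partners at ωB97M-V/def2-TZVP//B3LYP-D3(BJ)/def2-SVP in the gas phase was 5.1 kcal/mol too high.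

Now we walk through the kinds of energy. Zero-point energy comes in next, and we write a barrier that comes to 11.8 kcal/mol above the complex of the two partners, in electronic energy with zero-point energy at ωB97M-V/def2-TZVP//B3LYP-D3(BJ)/def2-SVP in the gas phase. Enthalpy then gives a barrier that comes to 10.9 kcal/mol above the complex of the two partners, in enthalpy at ωB97M-V/def2-TZVP//B3LYP-D3(BJ)/def2-SVP in the gas phase. The harmonic free energy brings a barrier that comes to 14.6 kcal/mol above the complex of the two partners, in free energy (harmonic, 1 atm) at ωB97M-V/def2-TZVP//B3LYP-D3(BJ)/def2-SVP in the gas phase. Changing the standard state leaves us with a barrier that comes to 14.6 kcal/mol above the complex of the two partners, in free energy (harmonic, 1 M) at ωB97M-V/def2-TZVP//B3LYP-D3(BJ)/def2-SVP in the gas phase. The next treatment takes each vibration's entropy between that of a harmonic oscillator and that of a free rotor, closer to the rotor the softer the vibration, while every other term stays harmonic. With that treatment we read a barrier that comes to 13.2 kcal/mol above the complex of the two partners, in free energy (low modes after Grimme, 1 atm) at ωB97M-V/def2-TZVP//B3LYP-D3(BJ)/def2-SVP in the gas phase. The same treatment in the other standard state gives a barrier that comes to 13.2 kcal/mol above the complex of the two partners, in free energy (low modes after Grimme, 1 M) at ωB97M-V/def2-TZVP//B3LYP-D3(BJ)/def2-SVP in the gas phase.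

Now we change the level of theory. On the geometries optimised at B3LYP-D3(BJ)/def2-SVP, the saddle point's and those of the minima on both sides, the barrier in electronic energy above the complex of the two partners in the gas phase comes to 8.8 kcal/mol at B3LYP-D3(BJ)/def2-SVP, 8.5 kcal/mol at B3LYP/6-31G(d), 8.2 kcal/mol at PBE0-D3(BJ)/def2-SVP and 11.9 kcal/mol at ωB97M-V/def2-TZVP. Two shifts against the geometry's own level go on the board beside that line. Set against B3LYP-D3(BJ)/def2-SVP, B3LYP/6-31G(d)//B3LYP-D3(BJ)/def2-SVP moves the barrier, counted from the complex of the two partners, by 0.3 kcal/mol: the two values count as about the same; both barriers are in electronic energy in the gas phase. Likewise, set against B3LYP-D3(BJ)/def2-SVP, PBE0-D3(BJ)/def2-SVP//B3LYP-D3(BJ)/def2-SVP moves the barrier, counted from the complex of the two partners, by 0.6 kcal/mol: the two values count as about the same; both barriers are in electronic energy in the gas phase.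

Last come the continuum media. At B3LYP-D3(BJ)/def2-SVP, in electronic energy, a conductor-like polarizable continuum model of toluene in place of the gas phase moves the barrier, counted from the complex of the two partners, by 0.6 kcal/mol: the two values count as about the same. Alongside it, at B3LYP-D3(BJ)/def2-SVP, in electronic energy, the SMD (solvation model based on density) continuum model of toluene in place of the gas phase moves the barrier, counted from the complex of the two partners, by 0.5 kcal/mol: the two values count as about the same. Moving to the other medium, at B3LYP-D3(BJ)/def2-SVP, in electronic energy, a conductor-like polarizable continuum model of acetonitrile in place of the gas phase raises the barrier, counted from the complex of the two partners, by 1.2 kcal/mol. Alongside that, at B3LYP-D3(BJ)/def2-SVP, in electronic energy, the SMD (solvation model based on density) continuum model of acetonitrile in place of the gas phase raises the barrier, counted from the complex of the two partners, by 1.3 kcal/mol.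

Now we look at where the step leads. We note a reaction energy of -111.0 kcal/mol between the minima at the two ends of the path, in electronic energy at B3LYP-D3(BJ)/def2-SVP in the gas phase. The path ends at a reaction energy of -113.5 kcal/mol between the minima at the two ends of the path, in electronic energy at ωB97M-V/def2-TZVP//B3LYP-D3(BJ)/def2-SVP in the gas phase. The blind forecast of -72.0 kcal/mol for the reaction energy in electronic energy between the minima at the two ends of the path at ωB97M-V/def2-TZVP//B3LYP-D3(BJ)/def2-SVP in the gas phase was 41.5 kcal/mol too high.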